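The groups at the reacting atoms can be read from the step as drawn: `CC(C)/[CH:8]=[CH:3]/[CH2:7][S@:6](C)=[O:2]>>CC(C)[C@@H:8]([CH:3]=[CH2:7])[O:2][S:6]C`. As drawn, from left to right, this step is a [2,3]-sigmatropic rearrangement of an allylic sulfoxide or selenoxide (the Mislow-Evans type).

What sits at the reacting atoms on the left? C8 is an alkene carbon bearing an isopropyl group and one hydrogen. Its double-bond partner C3 carries one hydrogen and the methylene C7, drawn trans to the isopropyl group. C7 is bonded to S6, a stereocentre as drawn, which bears a methyl group and the oxygen O2.

What stands on the right? The product is a sulfenate ester. C8, now a stereocentre, bears the isopropyl group, one hydrogen, the vinyl group C3-C7 and O2, and O2 links C8 to S6, whose other partner is the methyl group.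

Which bonds differ between the two sides? C8-O2 is new and C7-S6 is gone. C3-C7 rises to a double bond, C8-C3 drops to a single bond, and S6-O2 drops to a single bond.

One set of geometries, optimised at B3LYP-D3(BJ)/def2-SVP, serves both levels; by reaction energy is meant the difference between the reactant and the product, each at its lowest located minimum; the comparison is of electronic energies in the gas phase. The reaction energy of this step is -10.3 kcal/mol at B3LYP-D3(BJ)/def2-SVP, 0.2 kcal/mol at ωB97M-V/def2-TZVP: a shift of +10.5 kcal/mol; the reaction energy's sign turns between the two levels. For this class (139 counted steps), the same change of level shifts the reaction energy by +8.8 kcal/mol in the median, by +2.1 kcal/mol to +10.7 kcal/mol in eight of ten; among those counted, this step lies inside that span. With a further step of this class in hand, add 8.8 kcal/mol to the value at B3LYP-D3(BJ)/def2-SVP, and the result estimates its reaction energy at ωB97M-V/def2-TZVP, give or take 6.7 kcal/mol (how far the span above reaches from its median); such a margin covers the move from one level to the other and says nothing of the error left at the second. On this step: -10.3 kcal/mol plus 8.8 kcal/mol gives -1.5 kcal/mol; the calculation at ωB97M-V/def2-TZVP has 0.2 kcal/mol; the difference, 1.7 kcal/mol, is inside the margin.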